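Student: Which atoms and bonds change when this nitrile oxide meets this alkyne, and what margin do I keep on the barrier of a further reaction like it?

Tutor: The ring of atoms in which the bonds change draws on both molecules of this reaction: `C=C[C:5]#[N+:4][O-:9].CC[C:7]#[C:3]C(=O)OC>>C=C[c:5]1[n:4][o:9][c:3](C(=O)OC)[c:7]1CC`. The step drawn here, read from left to right, is a 1,3-dipolar cycloaddition of a nitrile oxide to an alkyne. At the saddle point the reacting atoms C5, N4, O9, C3 and C7 form a ring of five atoms. Three of them, C5, N4 and O9, come from the nitrile oxide `C=C[C:5]#[N+:4][O-:9]`, where they make up a chain. C5 is joined to N4 by a triple bond and carries a vinyl group. N4 bears a formal positive charge, and O9, at the end of the chain, bears a formal negative charge. The other two, C7 and C3, come from the alkyne `CC[C:7]#[C:3]C(=O)OC`, where they share a triple bond. C7 carries an ethyl group. C3 carries a methyl ester group, attached through its carbonyl carbon. Neither alkyne carbon bears a hydrogen.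

Two bonds form. C5-C7 is a new bond from the vinyl-bearing carbon of the chain to the ethyl-bearing carbon of the alkyne. O9-C3 is a new bond from the end oxygen of the chain to the ester-bearing carbon. C5-N4 drops to a double bond, and C7-C3 drops to a double bond. N4-O9 is drawn as a single bond on both sides of the arrow.

The product holds a new neutral ring of five atoms, in which O9 stands between N4 and C3, while C5 keeps its vinyl group, C7 its ethyl group and C3 its ester group.

B3LYP-D3(BJ)/def2-SVP, gas phase, for energies, geometries and harmonic frequencies alike; in this class two molecules meet at the saddle point, and both barriers count from the separated molecules. The energy that vibrations keep at absolute zero, the zero-point energy, differs between starting point and saddle point: that difference is added. A correction of +0.7 kcal/mol leads from 11.9 kcal/mol in electronic energy to 12.6 kcal/mol with zero-point energy. Over 118 counted reactions of the class: a median of +0.6 kcal/mol, +0.3 kcal/mol to +1.0 kcal/mol for four in five. What to try on a further reaction of the class: add 0.6 kcal/mol, allow a margin of 0.4 kcal/mol; at least four cases in five stayed inside that. Here: 11.9 kcal/mol plus 0.6 kcal/mol makes 12.5 kcal/mol, against 12.6 kcal/mol computed: 0.1 kcal/mol apart, inside the margin.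

How often such an estimate holds was counted on some computed cases of the class; for further cases it may hold less often.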